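On the left of `C[C@@:9]1([C:6](=O)c2ccccc2)[CH:5]=[CH:3][CH:7]=[CH:8]1>>C[C:9]1=[CH:8][CH:7]=[CH:3][C@H:5]1[C:6](=O)c1ccccc1`, C9 carries a methyl group and a benzoyl group, and its two ring neighbours, C5 and C8, each carry one hydrogen. The step drawn here, read from left to right, is a [1,5]-sigmatropic shift of an acyl group around a cyclopentadiene ring. The reactant is a phenyl ketone on a ring of five carbons. C9 is bonded to four carbons and bears no hydrogen. The other four ring atoms form the diene: C5 is double-bonded to C3, C8 is double-bonded to C7, and a single bond C3-C7 joins the two alkene units. C6 is the ketone carbon, and it bears the oxygen and the phenyl ring. Its one bond to the five-membered ring is C6-C9. C5 is directly bonded to C9 on both sides of the reaction, and the two molecules contain the same atoms. C6-C9 breaks and C6-C5 forms in the same step. C6 keeps its oxygen and its phenyl ring, the methyl group stays on C9, and the hydrogen stays on C5. In the same step C9-C8 rises to a double bond and C3-C7 rises to a double bond. C5-C3 drops to a single bond and C7-C8 drops to a single bond. The product is again a phenyl ketone on a ring of five carbons, now with the ketone carbon C6 on C5, which bears hydrogen, C6, C3 and C9 through four single bonds, and with a new double bond at the methyl-bearing C9. Both barriers are electronic energies in the gas phase, counted from the reactant at its lowest located minimum, on geometries from B3LYP-D3(BJ)/def2-SVP. The barrier of this step: 20.6 kcal/mol at B3LYP-D3(BJ)/def2-SVP; 22.1 kcal/mol at ωB97M-V/def2-TZVP; the move, +1.5 kcal/mol. That move has a median of +2.2 kcal/mol in its class (136 steps computed alike) and runs from 0.0 kcal/mol to +3.3 kcal/mol in eight of ten: this step lies inside that span. A next step of this class computed alike: its barrier at B3LYP-D3(BJ)/def2-SVP plus the class's median, give or take 2.2 kcal/mol, is what to expect at ωB97M-V/def2-TZVP: it held in eight of ten or more of these steps. On this step itself 20.6 kcal/mol with the median added gives 22.8 kcal/mol, 0.7 kcal/mol from the 22.1 kcal/mol at ωB97M-V/def2-TZVP: within that allowance; with nothing added the two barriers lie 1.5 kcal/mol apart; this step is one of the 136 steps counted.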